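`Fc1ccccc1[C:2]#[N+:1][O-:8].C1CC1[C:9]#[CH:5]>>Fc1ccccc1-[c:2]1[n:1][o:8][cH:5][c:9]1C1CC1`

`Fc1ccccc1[C:2]#[N+:1][O-:8].FC(F)(F)[C:9]#[CH:5]>>Fc1ccccc1-[c:2]1[n:1][o:8][cH:5][c:9]1C(F)(F)F`

One class holds both reactions shown: taken from left to right as drawn, either one is a 1,3-dipolar cycloaddition of a nitrile oxide to an alkyne.

What the cyclopropyl member and the trifluoromethyl member have in common is the nitrile oxide on the left-hand side: C2 carries the fluorinated benzene ring and is triple-bonded to N1, which bears a formal positive charge and is singly bonded to O8, which bears a formal negative charge. Beside it, each left-hand side holds a terminal alkyne with the triple bond C9-C5, and C5 carries hydrogen. The right-hand side of each reaction is a single molecule, an isoxazole, whose five-membered ring consists of C2, N1, O8, C5 and C9. That ring contains two bonds absent from the left-hand side, C2-C9 and O8-C5. The atom pairs C2-N1 and C9-C5 remain bonded, but neither triple bond remains: as drawn, C2-N1 drops to a double bond and C9-C5 drops to a double bond. The formal charges on N1 and O8 are gone as well. The one group changed between the two reactions is the substituent on C9: a ring of three carbons in the cyclopropyl member, and a carbon bearing three fluorine atoms in the trifluoromethyl member. On the left-hand side this group sits directly on C9, an alkyne carbon whose bonds change. On the right-hand side it sits on that same atom, now a ring carbon bonded to both C2 and C5.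

Neither the kind of energy nor the level changes: each number is an electronic reaction energy at B3LYP-D3(BJ)/def2-SVP; lower means further towards the negative; at 1.0 kcal/mol or less apart, two reaction energies are too close to call; both reaction energies are defined alike: the difference between the separate, relaxed molecules of the two sides, with the left-hand side subtracted; in the solvent model no structure is relaxed again: reactants and products stand as optimised in the gas phase.

The reaction energies in the gas phase are -78.8 kcal/mol (the cyclopropyl member) and -84.6 kcal/mol (the trifluoromethyl member); the two differ by 5.8 kcal/mol, with the trifluoromethyl member the lower.

Taken in a conductor-like polarizable continuum model of toluene, the reaction energy is -77.6 kcal/mol in the cyclopropyl member's case and -83.8 kcal/mol in the trifluoromethyl member's; the difference comes to 6.2 kcal/mol, and the lower value belongs to the trifluoromethyl member.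

The trifluoromethyl member's reaction energy less the cyclopropyl member's equals the energy of an exchange on paper, in which the trifluoromethyl member's reaction runs forwards and the cyclopropyl member's backwards.

On going from the gas phase to the conductor-like model of toluene the reaction energy of the cyclopropyl member shifts by +1.2 kcal/mol, the one of the trifluoromethyl member by +0.8 kcal/mol; that takes the difference from -5.8 kcal/mol to -6.2 kcal/mol: a change of 0.4 kcal/mol.

Within the class (245 counted pairs from 172 reactions), the median shift of a reaction energy is 1.2 kcal/mol in size, the median change of a difference 0.2 kcal/mol; eight in ten differences change by 0.4 kcal/mol or less; ranking is possible in the gas phase for 156 pairs: in the conductor-like model of toluene the ranking comes out the same in 147, opposite in none, too close to call in 9; the pairs counted for the class include this pair.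

For a pair of the class that was not counted, no correction is applied: the difference in the gas phase is taken over in the conductor-like model of toluene, and eight times out of ten that misses by 0.4 kcal/mol or less; of the 156 ranked pairs the ranking survives in 147; one reaction energy alone shifts by 1.2 kcal/mol in the median, at least double the 0.2 kcal/mol of a difference; agreement between the two settings is counted; the accuracy of the continuum model is a separate matter.

This pair's own difference changes by 0.4 kcal/mol between the two settings, within the rule's 0.4 kcal/mol; the trifluoromethyl member stays the lower member, in the gas phase and in the conductor-like model of toluene.

How often such an estimate holds was counted on some computed cases of the class; for further cases it may hold less often.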